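`c1cc(ccc1C)[C:6](=O)[c:2]1[n:10](-[c:3]2[cH:1]ccc[c:9]2[Cl:7])[c:5](nc1)[NH2:4]`

We have a five-membered ring with two nitrogens, and its nitrogen N10 carries a benzene ring through C3; a ketone on the five-membered ring leads to a second benzene ring with a methyl group. We draw it: `c1cc(ccc1C)[C:6](=O)[c:2]1[n:10](-[c:3]2[cH:1]ccc[c:9]2[Cl:7])[c:5](nc1)[NH2:4]`. The moving part is N10-C3, the bond between the five-membered ring and the chlorine-bearing benzene ring.

No bond forms or breaks: this is the passage of two linked aromatic rings through a common plane. Around N10-C3, C9 bears a chlorine, C1 bears a hydrogen, C2 bears an acyl carbon and C5 bears an amino group. Both energies and geometries were produced by OrbMol v2 (a neural network potential).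

The forecaster, who had only the drawing and the motion, reasoned that with the chlorine, the amino group and the aroyl ketone flanking the axis, the rings had to sit far from coplanar at the start, and that weak conjugation across N10-C3 could not compete with that crowding. It pictured a near-perpendicular minimum, tipped a little away from square by the unequal sizes of the chlorine and the amino group and by a weak contact between H4 and Cl7. In the flat form it took Cl7 against the amino nitrogen on C5 as the worst contact, with H1 pressing on the carbonyl carbon C6. It judged this clash milder than in a comparable six-membered biaryl, since the wide exterior angles of the five-membered ring splay these groups apart. It also allowed for relief on the way through: the amino group pyramidalising and turning away from the chlorine, the aroyl group turning out of its ring plane, and the bonds at N10 and C3 bending in the plane, all of which pointed to a distorted transition state rather than a truly flat one. Lost ketone and amino conjugation added some cost, but it still held the chlorine passing nitrogen to be the main term, and it committed to a barrier on that basis.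

Now we turn to what the calculation gives. The potential was built to copy ωB97M-V in def2-TZVPD. The twist of one ring against the other is about 60° at the start, 9° in the transition state and about 65° at the end. On the twist at the start the forecaster offered 78°, which is about 18° too wide.

We now walk the path atom by atom. At the saddle point C2 faces C1 and C5 faces C9. The torsion angle C2-N10-C3-C9 measures 167° at the transition state. On the edge where C2 faces C1, the closest contact at the transition state is C6···H1 at 2.12 Å. Where C5 passes C9, the nearest approach is H4···Cl7 at 2.39 Å. At the transition state N10-C3 stands at 1.44 Å; it is 1.42 Å at the start and 1.42 Å at the end. The angle N10-C3-C1 moves from 119° at the start to 116° in the transition structure and to 119° at the end.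

Energies go on the board last. The measure is gas-phase electronic energy, from the starting minimum. The path makes a climb of 27.5 kcal/mol to the saddle point. The path was traced from one initial conformer. For the barrier the forecast was 19.0 kcal/mol, 8.5 kcal/mol too low. The step ends 1.8 kcal/mol above its start, and we write 25.7 kcal/mol for the reverse step beside it. The passage with C2 facing C9 was not computed.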